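A: In `C[c:6]1[n:5][n:3][n:7](-c2cccc(-c3ccco3)c2)[n:9]1>>C[C:6]#[N+:9][N-:7]c1cccc(-c2ccco2)c1.[N:5]#[N:3]` a methyl group sits on C6 and a phenyl ring sits on N7, and that phenyl ring bears a furan ring at the position meta to N7, joined through the furan carbon next to the oxygen.

B: What does the five-membered ring hold?

A: One carbon and four nitrogens. Going round it, the atoms are C6, N5, N3, N7 and N9, and N9 is bonded to C6 again.

B: So the nitrogen with the aryl group has N3 and N9 as ring neighbours, and the carbon with the methyl group has N5 and N9.

A: Yes. N9 is the ring atom bonded to both substituted atoms. N5 and N3 are bonded to each other, N5 to C6 and N3 to N7.

B: Which atoms end up in which product?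

A: N5 and N3 make up the free molecule of dinitrogen on the right of the arrow. C6, N9 and N7 stay in the other product. For that split, C6-N5 breaks and N7-N3 breaks, so two bonds break in the same step.

B: What does the remaining product look like as drawn?

A: It is an open chain of C6, N9 and N7, with the methyl group at one end and the aryl group at the other. C6-N9 is drawn as a triple bond, with a formal positive charge on N9 and a formal negative charge on N7. N3-N5 is drawn as a triple bond in the dinitrogen.

B: Do the substituents take part in the bond changes?

A: The bond from N7 to the phenyl ring stands on both sides of the arrow, and so does the bond from C6 to the methyl group. The furan ring also appears unchanged in the product.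

B: How high is the barrier for this loss of dinitrogen?

A: Energies are electronic, at B3LYP-D3(BJ)/def2-SVP; the barrier is counted from the minimum at the reactant end of the path; each number in a solvent rests on single points at the gas-phase geometries and is set against the gas phase; 0.5 kcal/mol or less counts as about the same. For this step the calculation finds a barrier of 39.4 kcal/mol in the gas phase.

B: In acetonitrile the conductor-like model raises the barrier by 0.6 kcal/mol and SMD raises it by 1.3 kcal/mol.

A: In toluene the conductor-like model raises the barrier by 0.5 kcal/mol and SMD raises it by 1.2 kcal/mol: the first counts as about the same as in the gas phase.

B: Between the two solvents in the conductor-like model the barrier differs by 0.1 kcal/mol, which counts as about the same.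

A: Charges are IAO charges. The labelled atoms are the ring atoms as drawn, C6, N5, N3, N7 and N9: at them C6-N5 and N7-N3 break, and C6-N9 and N3-N5 are drawn as triple bonds in the products.

B: The labelled atoms bear 0.50 e less charge, whatever its sign, at the transition state than at the reactant end of the path. In every 100 steps computed alike whose labelled atoms bear over 0.10 e less charge, signs aside, at the transition state, acetonitrile in the conductor-like model lowers the barrier in 31, raises it in 34 and leaves it about the same in 35: this step belongs to the 34 with the higher barrier; in SMD acetonitrile raises this step's barrier.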